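In `C/[CH:1]=[C:3](/O)N[NH:8][CH:4]=O>>C[CH:1]([CH:4]=O)[C:3]1(O)N[NH:8]1` the bonds to make are C4-C1 and N8-C3, and the bond to break is N8-C4. A carbon-carbon bond forms, a carbon-nitrogen bond forms, a carbon-nitrogen bond breaks and a carbon-carbon double bond becomes a single bond: this pattern the step shares with the other members of its class, steps that start from one molecule, all from two public data sets, all recomputed alike. In the steps of one class the same bonds change and the same ones share an atom; the members have at most 10 non-hydrogen atoms.

The reactant is the enol form of a hydrazide, an open chain of eight heavy atoms. At one end of the chain a methyl group sits on C1, which also carries one hydrogen and is double-bonded to C3. C3 carries a hydroxyl group and a nitrogen. That nitrogen bears a hydrogen and is bonded to N8. N8 bears a hydrogen and the formyl carbon C4, which closes the other end of the chain. Of the two ends of the double bond, C1, the methyl end, takes C4, and C3, the hydroxyl end, takes N8. C3-C1 drops to a single bond. At the saddle point the reacting atoms C1, C3, N8 and C4 form a ring of four atoms. The product is a diaziridine: its new three-membered ring is made of C3, N8 and the other nitrogen. C3 bears the hydroxyl group and C1, and C1 now bears the aldehyde group.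

Counted from the minimum at the reactant end of the path: electronic energies, gas phase, geometries from B3LYP-D3(BJ)/def2-SVP throughout. Between M06-2X/def2-TZVP and ωB97M-V/def2-TZVP this step's barrier moves by -2.5 kcal/mol: from 69.9 kcal/mol to 67.4 kcal/mol. Eight of ten of the 182 steps of its class computed alike show a move between -2.2 kcal/mol and -0.2 kcal/mol, with a median of -1.1 kcal/mol: this step lies under the lower end of that span. What carries over to a next step computed alike is the barrier at M06-2X/def2-TZVP plus the class's median, with an allowance of 1.1 kcal/mol, as an estimate of the barrier at ωB97M-V/def2-TZVP: the sum lay that near in eight of ten or more of the steps counted. Taken as it is, this step's barrier at M06-2X/def2-TZVP misses the one at ωB97M-V/def2-TZVP by 2.5 kcal/mol; with the median added it reads 68.8 kcal/mol and misses by 1.4 kcal/mol: outside the allowance. The 182 steps counted include this step.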